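In `FC(F)(F)[C:5]#[N+:4][O-:2].C[C:1](C)=[N:7]C(F)(F)F>>C[C:1]1(C)[O:2][N:4]=[C:5](C(F)(F)F)[N:7]1C(F)(F)F` two bonds have to be made, C5-N7 and O2-C1, and none has to be broken: the remaining changes are changes of bond order.

The step drawn here, read from left to right, is a 1,3-dipolar cycloaddition of a nitrile oxide to an imine.

The nitrile oxide is `[O-:2][N+:4]#[C:5]C(F)(F)F`, a chain of three reacting atoms, C5, N4 and O2. C5-N4 is drawn as a triple bond and O2-N4 as a single bond, with a formal positive charge on N4 and a formal negative charge on O2. Beyond N4, the carbon C5 carries one trifluoromethyl group. The imine is `C[C:1](C)=[N:7]C(F)(F)F`. Its carbon, C1, bears two methyl groups and is joined to N7 by a double bond, and N7 bears a second trifluoromethyl group. Each partner thus has one such group, on carbon in the nitrile oxide and on nitrogen in the imine. None of the reacting atoms carries a hydrogen.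

The labels fix the pairing. C5, the carbon end of the nitrile oxide, bonds to N7, the nitrogen of the imine, and O2, the oxygen end, bonds to C1, the carbon of the imine. C5-N4 is a double bond in the product, and N7-C1 drops to a single bond. O2-N4 is drawn as a single bond on both sides of the equation.

The product `C[C:1]1(C)[O:2][N:4]=[C:5](C(F)(F)F)[N:7]1C(F)(F)F` holds a new five-membered ring, closed by C5-N7 and O2-C1, and it bears no formal charge. C1 is now a saturated carbon carrying its two methyl groups, O2 and N7.

In this class two molecules meet at the saddle point; level, geometries and harmonic frequencies: B3LYP-D3(BJ)/def2-SVP, gas phase; both barriers count from the separated molecules. The energy that vibrations keep at absolute zero, the zero-point energy, differs between starting point and saddle point: that difference is added. The barrier goes from 6.4 kcal/mol in electronic energy to 7.0 kcal/mol with zero-point energy: by +0.6 kcal/mol. 57 reactions of the class are counted: their median correction is +0.8 kcal/mol, and four of five run from +0.5 kcal/mol to +1.4 kcal/mol. Adding 0.8 kcal/mol to the electronic barrier of each of these reactions gave the one with zero-point energy to within 0.6 kcal/mol in at least four cases in five: the margin to keep. For this reaction the sum is 7.2 kcal/mol, the computed barrier 7.0 kcal/mol: a gap of 0.2 kcal/mol, inside the margin.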